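The forecaster pictured one long chain at first sight, with a conjugated diene at one end and a terminal alkene at the other. The step as drawn is `FC(F)/[CH:6]=[CH:1]/[CH:3]=[CH:2]/CCCC[CH:7]=[CH2:5]>>FC(F)[C@H:6]1[CH2:5][C@H:7]2CCCC[C@H:2]2[CH:3]=[CH:1]1`.

As drawn, from left to right, this step is an intramolecular Diels-Alder reaction.

What do the structures say by themselves? The diene runs through C6, C1, C3 and C2, and the difluoromethyl group stands on C6. Four methylene carbons link C2 to C7, and C7 carries the terminal carbon C5. Two bonds form, C2-C7 and C6-C5. C3-C1 rises to a double bond, while C2-C3, C1-C6 and C7-C5 each drop to a single bond. The product holds two fused six-membered rings, and one of them is a cyclohexene ring carrying the difluoromethyl group.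

How high should the barrier be? The forecaster reasoned that the alkene would bring no activating group. The forecaster judged the difluoromethyl group to be only mildly electron-withdrawing. No strong polarisation should then lower the barrier. The tether should help by keeping the two partners close, but the forecaster thought the chain would have to bend at some cost. The forecaster concluded that the barrier would be that of an unactivated pair of partners.

How long should the two forming bonds be at the transition state? Both should still be long. The forecaster expected C2-C7 to be the longer one because each of its carbons bears part of the chain and the chain would pull on it. C6-C5 should be the shorter one because it would reach the unhindered terminal carbon C5.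

Where on the path should the transition state lie? The forecaster reasoned that the forming bonds would be partly made and that the diene would only have begun to lose its conjugation. The transition state should then be central.

Now the energies. Barriers are counted from the minimum at the reactant end of the path; unless something else is named they are given in electronic energy, in the gas phase, at ωB97M-V/def2-TZVP//B3LYP-D3(BJ)/def2-SVP. Between the two ends of the step the calculation places a reaction energy of -45.2 kcal/mol in electronic energy between the minima at the two ends of the path at ωB97M-V/def2-TZVP//B3LYP-D3(BJ)/def2-SVP in the gas phase.

How high is the climb? For this saddle point, the barrier in electronic energy above the minimum at the reactant end of the path in the gas phase, always with the saddle point and the minima on both sides as optimised at B3LYP-D3(BJ)/def2-SVP, comes to 13.4 kcal/mol at B3LYP-D3(BJ)/def2-SVP, 18.9 kcal/mol at B3LYP/6-31G(d), 11.2 kcal/mol at PBE0-D3(BJ)/def2-SVP, 17.3 kcal/mol at ωB97X-D/def2-SVP and 18.7 kcal/mol at ωB97M-V/def2-TZVP. The blind forecast of 27.0 kcal/mol for the barrier in electronic energy above the minimum at the reactant end of the path at ωB97M-V/def2-TZVP//B3LYP-D3(BJ)/def2-SVP in the gas phase was 8.3 kcal/mol too high.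

What does a surrounding continuum do to that climb? Going from the gas phase to the SMD (solvation model based on density) continuum model of toluene at B3LYP-D3(BJ)/def2-SVP, in electronic energy, raises the barrier, counted from the reactant at its lowest located minimum, by 1.1 kcal/mol. Next, going from the gas phase to the SMD (solvation model based on density) continuum model of acetonitrile at B3LYP-D3(BJ)/def2-SVP, in electronic energy, raises the barrier, counted from the reactant at its lowest located minimum, by 1.6 kcal/mol.

The next question is the geometry of the saddle point. The optimised structure has C2-C7 measuring 2.30 Å at the transition state, and the forecast of 2.30 Å for C2-C7 was exactly right, which counts as a hit. At the other new bond the same structure has C6-C5 measuring 2.27 Å. The forecast of 2.16 Å for C6-C5 was 0.11 Å too short, which counts as a hit.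

In the product the new bonds appear as C2-C7 measuring 1.56 Å at the product end of the path and C6-C5 measuring 1.55 Å.

What motion carries the molecule across the saddle point? The computed structure has a single imaginary frequency of 466i cm-1. Within that mode, C2-C7 makes up 48% of the stretching of the two forming bonds in the imaginary mode, and C6-C5 makes up 52% of the stretching of the two forming bonds in the imaginary mode.

How do the electrons at the reacting termini respond? Bond orders are Wiberg bond orders in the IAO basis and charges are IAO charges, at B3LYP-D3(BJ)/def2-SVP. The calculation assigns a charge of -0.18 e on C6 at the reactant end of the path, and then a charge of -0.16 e on C6 at the transition state. The partner atom of that new bond shows a charge of -0.29 e on C5 at the reactant end of the path, and then a charge of -0.28 e on C5 at the transition state.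

How far has each bond come at the saddle point? The new bonds stand at a bond order of 0.31 for C2-C7 and a bond order of 0.34 for C6-C5. Among the old bonds of the chain, the structure has a bond order of 1.36 for C3-C1, a bond order of 1.50 for C2-C3 and a bond order of 1.50 for C1-C6. The alkene contributes a bond order of 1.56 for C7-C5.

Do the two new bonds keep pace? Along the path C6-C5 and C2-C7 change together, and along the path the bonds change in one stage. The step has a synchronicity of 0.97 at the transition state. C2-C7 has made 32% of its change in bond order at the transition state, and C6-C5 has made 34% of its change in bond order. The two forming bonds have made 33% of their change in bond order on average.

The blind forecast that the transition state would be central does not hold: this is an early transition state.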